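Looking at `Br[C:2]([CH:3]=[CH2:1])=[CH2:9].COC(=O)[C:8](SC)=[CH2:6]>>COC(=O)[C@@:8]1(SC)[CH2:9][C:2](Br)=[CH:3][CH2:1][CH2:6]1`, the forecaster thought that the two new bonds should not be equally advanced. Let us read the drawing slowly before we follow that thought. As drawn, from left to right, this step is a Diels-Alder reaction. Partner A is `[CH2:1]=[CH:3][C:2](=[CH2:9])Br`, which bears C1, C2, C3 and C9, and partner B is `[CH2:6]=[C:8](SC)C(=O)OC`, which bears C6 and C8. We see that C1 and C9 are the two methylene ends of partner A, with the bromine on C2. On partner B, C6 is a methylene end, and C8 bears the ester group and the methylthio group. Two bonds form, C1-C6 and C9-C8, and a ring of six atoms closes. C3-C2 rises to a double bond, C1-C3 drops to a single bond, C2-C9 drops to a single bond and C6-C8 drops to a single bond.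

Now we follow the forecaster. The forecaster reasoned that the two groups on C8 would hold back the bond to that carbon. The forecaster argued that the ester and the sulfur should both stabilise partial radical or anion character on C8. The forecaster judged that C6 should be the open, electron-poor end of the dienophile. From this one would expect C1-C6 to be the shorter and more developed bond, and one would expect C9-C8 to stay long. The forecaster thought that the bromine might polarise partner A toward bonding C9 to C8, but it reasoned that the two groups on C8 would outweigh this. For the barrier the forecaster reasoned that the ester should activate partner B, and it thought that the methylthio group would blunt that activation by donating electron density. The forecaster expected the fully substituted centre being built at C8 to add a further cost. The forecaster inferred a single figure from these opposing effects. The forecaster concluded that the transition state should be early, since both forming bonds should still be long and both partners should be only slightly distorted.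

Let us turn to the calculation and start with the geometry. The optimised saddle point has a C1-C6 distance of 1.98 Å at the transition state. The forecast of 2.15 Å for C1-C6 was 0.17 Å too long. The other forming bond comes in with a C9-C8 distance of 2.64 Å. The forecast of 2.55 Å for C9-C8 was 0.09 Å too short, which counts as a hit. For scale, we write beside these a C1-C6 distance of 1.54 Å at the product end of the path and a C9-C8 distance of 1.54 Å.

How far have the bonds come? Bond orders are Wiberg bond orders in the IAO basis and charges are IAO charges, at B3LYP-D3(BJ)/def2-SVP. The saddle point carries a C1-C6 bond order of 0.52 at the transition state and a C9-C8 bond order of 0.20. Within partner A we read a C3-C2 bond order of 1.33, a C1-C3 bond order of 1.41 and a C2-C9 bond order of 1.59. Within partner B there is a C6-C8 bond order of 1.39. C1-C6 has made 51% of its change in bond order, and C9-C8 has made 20% of its change in bond order. On average the two forming bonds stand at 36% of their change in bond order. The blind forecast that the transition state would be early holds: the transition state is early.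

Let us also look at the electrons. Partner A has given up 0.04 e of charge at the transition state, and partner B has taken up 0.04 e of charge at the transition state. Among the frontier orbitals, the gap from the HOMO of partner A to the LUMO of partner B at B3LYP-D3(BJ)/def2-SVP, 5.5 eV, is larger than the gap from the HOMO of partner B to the LUMO of partner A at B3LYP-D3(BJ)/def2-SVP, 4.8 eV.

That leaves the energy. Energies are given in electronic energy at ωB97M-V/def2-TZVP//B3LYP-D3(BJ)/def2-SVP in the gas phase, unless something else is named, and a barrier is counted from the separated molecules. This step's numbers are for its endo transition state. The whole step comes to a -48.0 kcal/mol reaction energy in electronic energy between the separate, relaxed molecules of the two sides at ωB97M-V/def2-TZVP//B3LYP-D3(BJ)/def2-SVP in the gas phase. Next we split the climb into deformation and interaction: the 19.2 kcal/mol of electronic energy to distort partner A, the 10.5 kcal/mol of electronic energy to distort partner B and the electronic interaction energy of -18.1 kcal/mol between them add up to the barrier of 11.6 kcal/mol in electronic energy above the separated molecules at B3LYP-D3(BJ)/def2-SVP in the gas phase. The climb we came for stands at a barrier of 20.0 kcal/mol in electronic energy above the separated molecules at ωB97M-V/def2-TZVP//B3LYP-D3(BJ)/def2-SVP in the gas phase. The blind forecast of 19.0 kcal/mol for the barrier in electronic energy above the separated molecules at ωB97M-V/def2-TZVP//B3LYP-D3(BJ)/def2-SVP in the gas phase was 1.0 kcal/mol too low, which counts as a hit.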